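Notes to self on one cycloaddition, forecast against calculation. What the forecaster could see: the two drawn reactants, the drawn product, the list of bonds that change, and what was being asked. What it had no access to: any energy, any length, any bond order of the saddle point.

The structures, for orientation: partner A is `[CH2:5]=[CH:8]/[CH:4]=[CH:2]/Cl`, which bears C2, C4, C5 and C8, and partner B is `[CH2:7]=[C:1](F)C(=O)OC`, which bears C1 and C7. The labelled reaction is `Cl/[CH:2]=[CH:4]/[CH:8]=[CH2:5].COC(=O)[C:1](F)=[CH2:7]>>COC(=O)[C@:1]1(F)[C@H:2](Cl)[CH:4]=[CH:8][CH2:5][CH2:7]1`. In the four-carbon chain the chlorine stands on C2, and C5 is the methylene end. In the other molecule C1 carries the fluorine and the ester group, and C7 is a methylene end. C5-C7 forms and C2-C1 forms. The drawn product is a six-membered ring in which the chlorine-bearing carbon sits next to the carbon with fluorine and ester.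

Now the reasoning from the structures alone. The forecaster reasoned that the ester group on C1 would make the two new bonds unequal. It thought that C5 would bond to the unsubstituted C7 readily, so C5-C7 should be the closer contact at the saddle point. The forecaster argued that C2-C1 joins two substituted carbons and should therefore stay stretched out. For the barrier, the forecaster judged the chlorine to be mildly deactivating, and it thought that the fluorine would blunt the conjugation of the acrylate somewhat. From that it expected a barrier a bit above that of the simplest acrylate additions. The forecaster assumed that an addition making two strong single bonds would release energy. On that ground it expected an early saddle point.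

On to the computed saddle point. The reacting atoms form a ring of six atoms there, endo, with the ester carbonyl s-cis to the C1-C7 double bond, and the structure has a single imaginary frequency of 495i cm-1. Start with the contact between the two methylene ends: the optimised geometry shows a C5-C7 distance of 2.03 Å at the transition state. On this length, the forecast of 2.12 Å for C5-C7 came out 0.09 Å too long, which counts as a hit. The other contact joins the two substituted carbons, and here the calculation finds a C2-C1 distance of 2.54 Å. The forecast of 2.52 Å for C2-C1 came out 0.02 Å too short, which counts as a hit. For scale, the ring when closed has a C5-C7 distance of 1.54 Å at the product end of the path and a C2-C1 distance of 1.56 Å.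

Next question: how much bonding is already there? A convention is needed: by bond order is meant the Wiberg bond order in the IAO basis, by charge the IAO charge, at B3LYP-D3(BJ)/def2-SVP. With that, C5-C7 has covered 48% of the way to its product bond order at the transition state, and C2-C1 has covered 22% of the way to its product bond order. Averaged, the two forming bonds have made 35% of their change in bond order on average. Concerning the position of the saddle point on the path, the blind forecast that the transition state would be early holds: the saddle point is early.

Charge moves between the molecules as well: partner A has given up 0.08 e of charge at the transition state. The frontier orbitals are worth noting beside this: the gap from the HOMO of partner B to the LUMO of partner A at B3LYP-D3(BJ)/def2-SVP, 6.4 eV, is larger than the gap from the HOMO of partner A to the LUMO of partner B at B3LYP-D3(BJ)/def2-SVP, 4.9 eV.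

Finally the energies. The convention for them: energies are given in electronic energy at B3LYP-D3(BJ)/def2-TZVP//B3LYP-D3(BJ)/def2-SVP in the gas phase, unless something else is named, and a barrier is counted from the separated molecules. The whole reaction comes with a reaction energy of -39.3 kcal/mol in electronic energy between the separate, relaxed molecules of the two sides at B3LYP-D3(BJ)/def2-TZVP//B3LYP-D3(BJ)/def2-SVP in the gas phase. At the level of the geometry the climb can be split into parts: the 17.7 kcal/mol of electronic energy to distort partner A, the 10.5 kcal/mol of electronic energy to distort partner B and the electronic interaction energy of -18.0 kcal/mol between them add up to the barrier of 10.2 kcal/mol in electronic energy above the separated molecules at B3LYP-D3(BJ)/def2-SVP in the gas phase. With the bigger basis set on the same geometry, the saddle point stands for a 15.0 kcal/mol barrier in electronic energy above the separated molecules at B3LYP-D3(BJ)/def2-TZVP//B3LYP-D3(BJ)/def2-SVP in the gas phase. As to the height, the blind forecast of 17.5 kcal/mol for the barrier in electronic energy above the separated molecules at B3LYP-D3(BJ)/def2-TZVP//B3LYP-D3(BJ)/def2-SVP in the gas phase came out 2.5 kcal/mol too high. On the same geometries the more reliable ωB97M-V/def2-TZVP gives this step a barrier of 18.6 kcal/mol and a reaction energy of -48.7 kcal/mol.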